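What happens to these two molecules, bond by bond, and how high is the barrier to it?

Good question, and we take it from the drawing. The reaction as drawn is `[F:4][C:1][F:5].CC(C)(c1ccc(Cl)cc1)[C:2]#[CH:8]>>CC(C)(c1ccc(Cl)cc1)[C:2]1=[CH:8][C@:1]1([F:4])[F:5]`. On the left stand two molecules. One of them, `[F:4][C:1][F:5]`, is difluorocarbene: C1 is bonded to F4 and F5 and to nothing else, and it carries no hydrogen and no formal charge. The other, `[CH:8]#[C:2]C(C)(C)c1ccc(Cl)cc1`, is a terminal alkyne, with C2 and C8 joined by a triple bond. C8 is the end of the chain and bears one hydrogen. C2 bears a quaternary carbon, and that neighbouring carbon holds two methyl groups and a benzene ring with a chlorine atom at the para position. The two alkyne carbons therefore differ in what they bear: a hydrogen on C8, a carbon substituent on C2. As drawn, from left to right, this step is an addition of a singlet carbene to an alkyne (a cyclopropene forms).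

Now let us go through the bonds one at a time. C1 is the atom that receives both new bonds: C1-C8 forms, and C1-C2 forms. C8-C2 is drawn as a triple bond on the left and as a double bond on the right. The methyl groups and the chlorine-bearing ring stand apart from every bond that changes. The product, `CC(C)([C:2]1=[CH:8][C:1]1([F:4])[F:5])c1ccc(Cl)cc1`, has one new ring made of the three carbons C1, C2 and C8, and C1 now bears its two fluorine atoms and two ring bonds.

Electronic energies in the gas phase, barriers from the separated molecules; both levels on geometries from B3LYP-D3(BJ)/def2-SVP. This step's barrier reads 5.7 kcal/mol at B3LYP-D3(BJ)/def2-SVP and 8.6 kcal/mol at B3LYP-D3(BJ)/def2-TZVP, a move by +2.9 kcal/mol. The class's own record, 30 steps computed alike: a median move of +2.9 kcal/mol, eight of ten from +2.3 kcal/mol to +3.5 kcal/mol: this step lies inside that span. For a next step of this class computed alike: add the class's median to the barrier at B3LYP-D3(BJ)/def2-SVP and allow for 0.6 kcal/mol: in eight of ten or more of these steps the sum lay that near the barrier at B3LYP-D3(BJ)/def2-TZVP. On this step itself 5.7 kcal/mol with the median added gives 8.6 kcal/mol, 0.0 kcal/mol from the 8.6 kcal/mol at B3LYP-D3(BJ)/def2-TZVP: within that allowance; without the median added the miss is 2.9 kcal/mol; this step is one of the 30 steps counted.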